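Notes to self, starting from the drawing: `CC[C:6]#[N+:3][CH2-:2].C[Si](C)(C)[C:5]#[CH:4]>>CC[C:6]1=[N:3][CH2:2][CH:4]=[C:5]1[Si](C)(C)C`. In the three-atom chain on the left, C6 carries an ethyl group, N3 sits in the middle with the formal positive charge, and C2 is a bare methylene end with the formal negative charge. On the other molecule, C5 carries the trimethylsilyl group and C4 carries a single hydrogen. The step drawn here, read from left to right, is a 1,3-dipolar cycloaddition of a nitrile ylide to an alkyne. Partner A is `[CH2-:2][N+:3]#[C:6]CC`, which bears C2, N3 and C6, and partner B is `[CH:4]#[C:5][Si](C)(C)C`, which bears C4 and C5.

What has to change? Two bonds form, C6-C5 and C2-C4, and nothing is marked as breaking. The product as drawn holds a five-membered ring. C5-C4 and C6-N3 are each drawn triple on the left and double on the right.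

The forecaster reasoned that the highest occupied orbital of partner A would sit high and be concentrated on C2, though that placement is probably mistaken, as in a simple nitrile ylide this orbital is usually largest on the nitrile carbon, here C6. It reasoned that C4 would be the open carbon of partner B, with the larger coefficient in the empty orbital. The silyl group should shield C5, and, on that probably mistaken picture of partner A, C6 should be the less nucleophilic end of the dipole. Both effects should push the same way, so C2-C4 would be further along than C6-C5 at the transition state. The forecaster expected C6-C5 to stay long at the transition state, while C2-C4 would be the shorter contact. The forecaster argued that the dipole would be reactive and that the alkyne would be unactivated. It reasoned that bending of the ylide and of the alkyne would still have to be paid for in the barrier.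

Now the saddle point itself. The path has a single stage, and the saddle point is early. The optimised structure has C6-C5 at 2.61 Å and C2-C4 at 2.35 Å at the transition state. The other end of the path has C6-C5 at 1.50 Å at the product end of the path and C2-C4 at 1.50 Å. The blind forecast of 2.60 Å for C6-C5 at the transition state came out 0.01 Å too short, which counts as a hit. The forecast of 2.22 Å for C2-C4 came out 0.13 Å too short, which counts as a hit.

The bond orders are of Wiberg's kind, in the IAO basis and the charges are IAO charges, at B3LYP-D3(BJ)/def2-SVP. How far has each bond come? The saddle point has a C6-C5 bond order of 0.18 at the transition state and a C2-C4 bond order of 0.25. Of the bonds already present, the structure shows a C5-C4 bond order of 2.65 and a C2-N3 bond order of 1.44. C6-C5 stands at 16% of its change in bond order, and C2-C4 stands at 23% of its change in bond order. The two forming bonds have made 20% of their change in bond order on average. About the two forming bonds, the blind forecast that C2-C4 would be further along than C6-C5 at the transition state has the numbers leaning in its favour: they put C2-C4 ahead, though not by enough on every measure for a firm call.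

Which partner gives electrons? Partner A has given up 0.12 e of charge at the transition state, and partner B has taken up 0.12 e of charge at the transition state. On the frontier orbitals, the gap from the HOMO of partner A to the LUMO of partner B at B3LYP-D3(BJ)/def2-SVP, 5.7 eV, is smaller than the gap from the HOMO of partner B to the LUMO of partner A at B3LYP-D3(BJ)/def2-SVP, 7.4 eV.

How high is the step? Energies are given in electronic energy at ωB97M-V/def2-TZVP//B3LYP-D3(BJ)/def2-SVP in the gas phase and a barrier is counted from the complex of the two partners, unless something else is named. The calculation gives a barrier of 8.6 kcal/mol above the complex of the two partners, in electronic energy at ωB97M-V/def2-TZVP//B3LYP-D3(BJ)/def2-SVP in the gas phase. The blind forecast of 8.5 kcal/mol for the barrier in electronic energy above the complex of the two partners at ωB97M-V/def2-TZVP//B3LYP-D3(BJ)/def2-SVP in the gas phase came out 0.1 kcal/mol too low, which counts as a hit.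

Where does the step end? The path comes out with a reaction energy of -86.6 kcal/mol between the minima at the two ends of the path, in electronic energy at ωB97M-V/def2-TZVP//B3LYP-D3(BJ)/def2-SVP in the gas phase.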